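Let us begin at the board with nothing but the two drawings. The first molecule is `[CH:6]#[N+:8][CH2-:9]`, a chain of three heavy atoms. At one end you see C6, which carries one hydrogen and is joined by a triple bond to the positively charged N8. At the other end sits the negatively charged methylene carbon C9. The second molecule is `C[Se][CH:4]=[CH2:5]`. Which group sits where? A methylseleno group sits on C4, and C5 is a plain methylene carbon at the end of the double bond, with only hydrogens on it.

What has to happen? Each end of the chain must bond to one end of the double bond, and you have two ways to pair them. On path 2, `[CH:6]#[N+:8][CH2-:9].C[Se][CH:4]=[CH2:5]>>C[Se][C@H:4]1[CH:6]=[N:8][CH2:9][CH2:5]1`, C6-C4 forms and C9-C5 forms. On path 1, `[CH:6]#[N+:8][CH2-:9].C[Se][CH:4]=[CH2:5]>>C[Se][C@H:4]1[CH2:9][N:8]=[CH:6][CH2:5]1`, C6-C5 forms and C9-C4 forms. On both paths C4-C5 drops to a single bond, and the triple bond of the chain appears in the product as a double bond to nitrogen. Either way you get a five-membered ring with one nitrogen in it. The two products differ in what stands beside the carbon that carries selenium. In `C[Se][C@H]1C=NCC1` that carbon is bonded to the carbon of the carbon-nitrogen double bond. In `C[Se][C@@H]1CC=NC1` it is bonded to a methylene carbon that leads on to the nitrogen.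

Which pairing would you back from the drawing alone? Here is how a forecaster reasoned from the structures. The forecaster thought that the filled orbital of the alkene and the empty orbital of the dipole would control the encounter. It reasoned that the filled orbital would have its largest lobe on C5, because the selenium lone pair would polarize density toward that end. The forecaster pictured the empty orbital as concentrated on C9. Pairing those two lobes should put C9 on C5 and C6 on C4. The forecaster argued that positive character would develop at C4 as C9 began to bond to C5, and that selenium could support it there by lone-pair donation. On the other pairing that positive character would land on C5 with nothing to support it. The forecaster judged that the slim carbon C6 would approach C4 with less trouble than C9 would. The forecaster expected that path 2 would have the lower barrier.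

Energies are given in electronic energy at ωB97M-V/def2-TZVP//B3LYP-D3(BJ)/def2-SVP in the gas phase and a barrier is counted from the separated molecules, unless something else is named. The blind forecast that path 2 would have the lower barrier does not hold: the barrier in electronic energy above the separated molecules at ωB97M-V/def2-TZVP//B3LYP-D3(BJ)/def2-SVP in the gas phase on path 1, 6.3 kcal/mol, and that on path 2, 6.6 kcal/mol, are about the same.

How far have the new bonds come at each saddle point? By bond order is meant the Wiberg bond order in the IAO basis, at B3LYP-D3(BJ)/def2-SVP. Take path 2 here: C6-C4 has covered 23% of the way to its product bond order at the transition state of path 2, and C9-C5 has covered 26% of the way to its product bond order. C9-C5 and C6-C4 are about equally far along at the transition state of path 2. Now turn to path 1: C6-C5 has covered 27% of the way to its product bond order at the transition state of path 1, and C9-C4 has covered 22% of the way to its product bond order. C6-C5 and C9-C4 are about equally far along at the transition state of path 1.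

Where along the reaction do these saddle points stand? The transition state is early in both paths. Now set the two paths next to each other: the two paths are about the same in the mean share of their change in bond order that the two forming bonds have made and the synchronicity, all at the transition state.

What about the gap between the two barriers? The barrier in electronic energy above the separated molecules at ωB97M-V/def2-TZVP//B3LYP-D3(BJ)/def2-SVP in the gas phase of path 2 and that of path 1 lie 0.3 kcal/mol apart, which counts as about the same. Path 1 and path 2 lie too close to name a winner.

And with the method used for the geometries? The barrier in electronic energy above the separated molecules at B3LYP-D3(BJ)/def2-SVP in the gas phase on path 1, 4.3 kcal/mol, and that on path 2, 4.6 kcal/mol, are about the same.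

What do you get once each ring is closed? Path 2 comes to a reaction energy on path 2 of -77.3 kcal/mol in electronic energy between the separate, relaxed molecules of the two sides at ωB97M-V/def2-TZVP//B3LYP-D3(BJ)/def2-SVP in the gas phase. Path 1 comes to a reaction energy on path 1 of -76.3 kcal/mol in electronic energy between the separate, relaxed molecules of the two sides at ωB97M-V/def2-TZVP//B3LYP-D3(BJ)/def2-SVP in the gas phase.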